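In `N#Cc1cccc([CH2:1][OH:3])c1`, the carbon C1 bears the benzene ring, whose cyano group stands meta to it, and the hydroxyl oxygen O3 bears H3. In `CC(C)[CH:8]=[O:6]`, the carbonyl carbon C8 bears an isopropyl group and is double-bonded to O6. The step as drawn is `N#Cc1cccc([CH2:1][OH:3])c1.CC(C)[CH:8]=[O:6]>>N#Cc1cccc([CH:1]=[O:3])c1.CC(C)[CH2:8][OH:6]`. As drawn, from left to right, this step is an uncatalysed transfer of two hydrogens from an alcohol to a carbonyl group. The bonds H1-C8 and H3-O6 form, and the bonds H1-C1 and O3-H3 break. C1-O3 rises to a double bond and C8-O6 drops to a single bond.

The forecaster reasoned that moving a hydride between two carbons would require both heavy atoms to come close. It thought the accompanying proton shift between the oxygens would add to the cost. The forecaster expected the aryl ring on C1 to help and the cyano group to work against that help. It reasoned that the isopropyl group should make C8 a slightly less eager hydride acceptor. For the two sides, the forecaster reasoned that conjugation of the new aldehyde with the ring should favour the products. It thought the cyano group would trim that gain and that alkyl substitution should somewhat stabilise the starting aldehyde. The forecaster expected the product side to lie slightly below the reactant side.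

For the numbers, energies are given in electronic energy at ωB97M-V/def2-TZVP//B3LYP-D3(BJ)/def2-SVP in the gas phase, unless something else is named, and a barrier is counted from the separated molecules. The calculation places the saddle point at a barrier of 25.8 kcal/mol in electronic energy above the separated molecules at ωB97M-V/def2-TZVP//B3LYP-D3(BJ)/def2-SVP in the gas phase. The blind forecast of 44.0 kcal/mol for the barrier in electronic energy above the separated molecules at ωB97M-V/def2-TZVP//B3LYP-D3(BJ)/def2-SVP in the gas phase came out 18.2 kcal/mol too high.

The same saddle point can be quoted in other kinds of energy. The zero-point correction leads to a barrier of 22.9 kcal/mol in electronic energy with zero-point energy above the separated molecules at ωB97M-V/def2-TZVP//B3LYP-D3(BJ)/def2-SVP in the gas phase. The thermal correction brings a barrier of 22.2 kcal/mol in enthalpy above the separated molecules at ωB97M-V/def2-TZVP//B3LYP-D3(BJ)/def2-SVP in the gas phase. The harmonic treatment yields a barrier of 35.6 kcal/mol in free energy (harmonic, 1 atm) above the separated molecules at ωB97M-V/def2-TZVP//B3LYP-D3(BJ)/def2-SVP in the gas phase. The treatment of the low modes then gives a barrier of 36.9 kcal/mol in free energy (low modes after Grimme, 1 atm) above the separated molecules at ωB97M-V/def2-TZVP//B3LYP-D3(BJ)/def2-SVP in the gas phase. The standard state of a free energy for dissolved species is a fixed concentration of each species, taken as unit molarity, in place of a fixed pressure. That convention gives a barrier of 33.7 kcal/mol in free energy (harmonic, 1 M) above the separated molecules at ωB97M-V/def2-TZVP//B3LYP-D3(BJ)/def2-SVP in the gas phase. With the low modes treated after Grimme, it gives a barrier of 35.0 kcal/mol in free energy (low modes after Grimme, 1 M) above the separated molecules at ωB97M-V/def2-TZVP//B3LYP-D3(BJ)/def2-SVP in the gas phase.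

The step leads on to the products. The path has a reaction energy of 2.5 kcal/mol in electronic energy between the minima at the two ends of the path at ωB97M-V/def2-TZVP//B3LYP-D3(BJ)/def2-SVP in the gas phase. The geometry method gives a reaction energy of 1.5 kcal/mol in electronic energy between the minima at the two ends of the path at B3LYP-D3(BJ)/def2-SVP in the gas phase. The separated species show a reaction energy of -1.2 kcal/mol in electronic energy between the separate, relaxed molecules of the two sides at ωB97M-V/def2-TZVP//B3LYP-D3(BJ)/def2-SVP in the gas phase. The blind forecast of -3.0 kcal/mol for the reaction energy in electronic energy between the separate, relaxed molecules of the two sides at ωB97M-V/def2-TZVP//B3LYP-D3(BJ)/def2-SVP in the gas phase came out 1.8 kcal/mol too low, which counts as a hit.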